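Start with the drawing: `C/[CH:1]=[CH:6]/[CH2:2][O:7]/[CH:8]=[CH:5]\c1ccccc1F>>C[C@@H:1]([CH:6]=[CH2:2])[C@H:5](c1ccccc1F)[CH:8]=[O:7]`. Read the groups off the left side. C1 carries a methyl group and is doubly bonded to C6, and C6 is joined to C2, a methylene end tied to O7. O7 sits on C8, and C8 is doubly bonded to C5, which carries a phenyl ring with a fluorine on the carbon next to the point of attachment. So C1 and C5, the two carbons that must meet, each bear a substituent, while C2 and C8, the carbons beside O7, bear none.

What changes on the way to the right side? C5-C1 forms and O7-C2 breaks. C8-O7 rises to a double bond, C2-C6 rises to a double bond, C5-C8 drops to a single bond and C6-C1 drops to a single bond. You end with an aldehyde group on C5 and a vinyl group on C1.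

The step drawn here, read from left to right, is a Claisen-type [3,3]-sigmatropic rearrangement of an allyl vinyl or allyl aryl ether, sulfide or amine.

The saddle point and the minima on both sides were optimised at B3LYP-D3(BJ)/def2-SVP, and at the saddle point the reacting atoms form a ring of six atoms, a chair. Every other level you meet here is a single point on those structures. So what should you ask? How high is the barrier, what is the reaction energy, and how far do these numbers differ from level to level?

Begin with the geometry's own level. Here the level is B3LYP-D3(BJ)/def2-SVP in the gas phase, energies are told in electronic energy and a barrier is measured from the reactant at its lowest located minimum, save where something else is named. The climb to the saddle point comes out as a barrier of 22.2 kcal/mol at B3LYP-D3(BJ)/def2-SVP in the gas phase, in electronic energy, above the reactant at its lowest located minimum. For the whole step, the calculation finds a reaction energy of -11.3 kcal/mol at B3LYP-D3(BJ)/def2-SVP in the gas phase, in electronic energy, between the reactant and the product, each at its lowest located minimum.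

Now take the other levels, one functional after another, and within a functional one basis set after another. What does the next functional give? On those geometries you get a barrier of 26.3 kcal/mol at PBE0-D3(BJ)/def2-SVP//B3LYP-D3(BJ)/def2-SVP in the gas phase, in electronic energy, above the reactant at its lowest located minimum. Alongside it stands a reaction energy of -12.0 kcal/mol at PBE0-D3(BJ)/def2-SVP//B3LYP-D3(BJ)/def2-SVP in the gas phase, in electronic energy, between the reactant and the product, each at its lowest located minimum. With B3LYP-D3(BJ)/def2-SVP as the reference, PBE0-D3(BJ)/def2-SVP//B3LYP-D3(BJ)/def2-SVP gives a barrier, counted from the reactant at its lowest located minimum, that is 4.1 kcal/mol higher, in electronic energy in the gas phase.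

Now change the basis set alone. What do you get? On the same geometries you find a barrier of 25.8 kcal/mol at PBE0-D3(BJ)/def2-TZVP//B3LYP-D3(BJ)/def2-SVP in the gas phase, in electronic energy, above the reactant at its lowest located minimum. Beside it stands a reaction energy of -11.4 kcal/mol at PBE0-D3(BJ)/def2-TZVP//B3LYP-D3(BJ)/def2-SVP in the gas phase, in electronic energy, between the reactant and the product, each at its lowest located minimum. With B3LYP-D3(BJ)/def2-SVP as the reference, PBE0-D3(BJ)/def2-TZVP//B3LYP-D3(BJ)/def2-SVP gives a barrier, counted from the reactant at its lowest located minimum, that is 3.6 kcal/mol higher, in electronic energy in the gas phase.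

On to a third functional. Here you read a barrier of 29.0 kcal/mol at ωB97X-D/def2-TZVP//B3LYP-D3(BJ)/def2-SVP in the gas phase, in electronic energy, above the reactant at its lowest located minimum. With it comes a reaction energy of -14.0 kcal/mol at ωB97X-D/def2-TZVP//B3LYP-D3(BJ)/def2-SVP in the gas phase, in electronic energy, between the reactant and the product, each at its lowest located minimum. With B3LYP-D3(BJ)/def2-SVP as the reference, ωB97X-D/def2-TZVP//B3LYP-D3(BJ)/def2-SVP gives a barrier, counted from the reactant at its lowest located minimum, that is 6.8 kcal/mol higher, in electronic energy in the gas phase.

And the remaining functional, with a basis set of its own? On the same geometries you meet a barrier of 29.3 kcal/mol at M06-2X/6-31G(d)//B3LYP-D3(BJ)/def2-SVP in the gas phase, in electronic energy, above the reactant at its lowest located minimum. Next to that you find a reaction energy of -13.0 kcal/mol at M06-2X/6-31G(d)//B3LYP-D3(BJ)/def2-SVP in the gas phase, in electronic energy, between the reactant and the product, each at its lowest located minimum. With B3LYP-D3(BJ)/def2-SVP as the reference, M06-2X/6-31G(d)//B3LYP-D3(BJ)/def2-SVP gives a barrier, counted from the reactant at its lowest located minimum, that is 7.1 kcal/mol higher, in electronic energy in the gas phase.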